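On seeing the two structures, the forecaster thought of a four-centre exchange. The reactants are `C[C:2](N)=[CH2:4]` and `C=[CH:7][NH2:5]`, and the product is `C=[CH:7][C:2](C)(N)[CH2:4][NH2:5]`. As drawn, C2-C7 forms, C4-N5 forms and N5-C7 breaks, while C2-C4 drops to a single bond. The four reacting atoms, C2, C4, N5 and C7, make up a ring of four at the saddle point.

The forecaster reasoned that an exchange of this square kind should be intrinsically unfavourable, because the orbitals were thought to overlap poorly in such an arrangement. It reasoned that the substituents would help only a little. In the forecaster's view the amino and methyl groups on the substituted alkene carbon could support some positive character there, while the migrating amino group was thought to be a poor leaving group on an unsaturated carbon. The forecaster argued that a gas-phase setting would offer nothing to stabilise a separation of charge, so it expected the barrier to be high. It also thought that the polar character of the two partners should keep the barrier below the extreme values for unassisted exchanges of this type. On the energy balance, the forecaster reasoned that the product should lie below the reactants, though it expected the gap to be moderate. From a high barrier and a moderate release of energy the forecaster inferred that the transition state would be central. It therefore expected the new carbon-carbon contact to be clearly longer than a bond, and it expected the breaking carbon-nitrogen bond to be markedly stretched.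

What the calculation gives can be set beside this, beginning with geometry. The saddle point shows 1.78 Å for C2-C7 and 1.92 Å for C4-N5 and 1.50 Å for N5-C7 at the transition state. Within the ring, N5-C7 at the transition state, 1.50 Å, is shorter than C4-N5, 1.92 Å.

For the electronic description a convention is needed: by bond order is meant the Wiberg bond order in the IAO basis, by charge the IAO charge, at B3LYP-D3(BJ)/def2-SVP on the data set's geometries. The two new bonds appear as C2-C7 with a bond order of 0.64 at the transition state and C4-N5 with a bond order of 0.53. The bond that breaks appears as N5-C7 with a bond order of 0.91, and the former double bond as C2-C4 with a bond order of 1.15. On how far each has changed: C2-C7 has made 65% of its change in bond order, and C4-N5 has made 51% of its change in bond order. For the breaking bond, N5-C7 has made 22% of its change in bond order. Two relations are settled by these shares: at the transition state, N5-C7 is less advanced than C2-C7, and C4-N5 is further along than N5-C7 at the transition state. As an average, the three forming and breaking bonds have made 46% of their change in bond order on average at the transition state, and the calculation gives a synchronicity of 0.74 at the transition state. The charges on the ring atoms can be given alongside. The calculation gives a charge of -0.37 e on N5 at the transition state and a charge of -0.18 e on C4. The two carbon atoms of the new carbon-carbon bond carry a charge of 0.06 e on C2 and a charge of 0.00 e on C7.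

The energies need their convention as well: unless something else is named, an energy here is an electronic energy at B3LYP-D3/TZVP in the gas phase, and a barrier is counted from the separate reactants, each as the data set optimised it on its own. Bond orders and charges are ours, at B3LYP-D3(BJ)/def2-SVP on the geometries of the RGD1 data set; the energies are that set's own, at B3LYP-D3/TZVP; the set assigned the saddle point to this reaction with a trained classifier, and it reports no path followed from it at a DFT level. What is shown about the tie between this saddle point and the two sides is limited to that statement. The calculation gives a 65.0 kcal/mol barrier in electronic energy at B3LYP-D3/TZVP in the gas phase (above the separate reactants, each as the data set optimised it on its own). For the balance of the two sides it gives a reaction energy in electronic energy at B3LYP-D3/TZVP in the gas phase (between the molecules of the two sides, each as the data set optimised it on its own) that comes to -10.3 kcal/mol. For the back reaction the calculation gives a reverse barrier in electronic energy at B3LYP-D3/TZVP in the gas phase (above the product as the data set optimised it on its own) that comes to 75.3 kcal/mol.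

The verdicts can now be taken item by item. On the height of the barrier: the blind forecast of 52.0 kcal/mol for the barrier in electronic energy at B3LYP-D3/TZVP in the gas phase (above the separate reactants, each as the data set optimised it on its own) was 13.0 kcal/mol too low. On the position of the transition state: the blind forecast that the transition state would be central holds: this is a central transition state. On the new carbon-carbon bond: the blind forecast of 2.15 Å for C2-C7 at the transition state was 0.37 Å too long. On the breaking carbon-nitrogen bond: the forecast of 2.00 Å for N5-C7 was 0.50 Å too long.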